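Student: In the ring contraction of `C[C:9]1(C)O[CH:1]=[C:3](O)[C:7]1=[O:2]` to `CC1(C)O[C@@H]1C(O)=C=O`, where along the path does the saddle point lie, and how high is it?

Tutor: Begin with the drawing. The reactant is a five-membered ring that holds one oxygen. C9 bears two methyl groups and is bonded to the ring oxygen on one side and to C7 on the other. C7 is the carbonyl carbon, with O2 on it. C3 bears a hydroxyl group and is double-bonded to C1, and C1 carries one hydrogen and is bonded to the ring oxygen. With labels the step is `C[C:9]1(C)O[CH:1]=[C:3](O)[C:7]1=[O:2]>>C[C:9]1(C)O[C@@H:1]1[C:3](O)=[C:7]=[O:2]`. C9-C7 breaks and C9-C1 forms. In the product C9, C1 and the ring oxygen make a three-membered ring, and C3, C7 and O2 hang from C1 as a side chain with two cumulated double bonds. C3-C1 drops to a single bond and C7-C3 rises to a double bond.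

What would one say from the structures alone? A forecaster reasoned that nothing in the product would make up for the conjugated unit given up in the reactant. It reasoned that the small ring and the cumulated chain should both be costly, so the transition state was expected to look like the product. The forecaster thought that C9 would have to let go of C7 ahead of its swing toward C1. The path was therefore expected to have a bond-breaking part on the ascent and a ring-closing part on the descent. The barrier was expected to be a tall one.

Now walk along the computed path. Two conventions come at the start: the level is B3LYP-D3(BJ)/def2-SVP in the gas phase and the energies are given in electronic energy, unless something else is named; a barrier is counted from the minimum at the reactant end of the path. Also, by bond order is meant the Wiberg bond order in the IAO basis, by charge the IAO charge.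

Look at the two bonds of C9 on the way up: at 25% of the stretch of the path in which the bonds change the electronic energy at B3LYP-D3(BJ)/def2-SVP in the gas phase is 54.1 kcal/mol above the minimum at the reactant end of the path, with C9-C1 at 2.09 Å (bond order 0.05), C9-C7 at 1.95 Å (0.67).

Where is the top? Going on from there, the path reaches an 87.6 kcal/mol barrier in electronic energy above the minimum at the reactant end of the path at B3LYP-D3(BJ)/def2-SVP in the gas phase. A single-point check on the same geometries gives an 87.9 kcal/mol barrier in electronic energy above the minimum at the reactant end of the path at ωB97M-V/def2-TZVP//B3LYP-D3(BJ)/def2-SVP in the gas phase. On the height, the blind forecast of 55.0 kcal/mol for the barrier in electronic energy above the minimum at the reactant end of the path at B3LYP-D3(BJ)/def2-SVP in the gas phase was 32.6 kcal/mol too low.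

As for the place of the saddle point, the transition state comes at 61% of the stretch of the path in which the bonds change. The blind forecast that the transition state would be late holds: judged by how far the bond changes have come, the transition state is late.

Beyond the top, look again at the same two distances around C9: at 74% of the stretch of the path in which the bonds change the electronic energy at B3LYP-D3(BJ)/def2-SVP in the gas phase is 82.7 kcal/mol above the minimum at the reactant end of the path, with C9-C1 at 1.72 Å (bond order 0.71), C9-C7 at 2.35 Å (0.12).

Two questions remain, the sequence of the two bonds and the number of parts in the path. For each bond there is a midpoint of its change. C9-C7 is half changed at 44% of the stretch of the path in which the bonds change, and C9-C1 is half changed at 59% of that stretch. Regarding the sequence, the blind forecast that C9-C7 would change before C9-C1 along the path has the numbers leaning its way: they put C9-C7 ahead, though not by enough on every measure for a firm call. The forecast that the path would run in two stages does not hold: the path has a single stage.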